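`CC[C:9]#[N+:1][N-:7]C.C[C:4]#[CH:3]`

Ethyl on C9, methyl on N7: that is what I see first in `CC[C:9]#[N+:1][N-:7]C`. N1 stands between them and carries the positive formal charge. N7 carries the negative one. C9 and N7 are the two ends of this molecule. The partner is `C[C:4]#[CH:3]`. It has a methyl group on C4 and a bare hydrogen on C3. Those two carbons are joined by a triple bond, and they are its two ends.

Two pairings exist. On the substituted carbon at carbon path, C9-C4 forms and N7-C3 forms, giving `CC[c:9]1[n:1][n:7](C)[cH:3][c:4]1C`. There the methyl-bearing C4 sits next to C9 in the ring, and the hydrogen-bearing C3 sits next to N7. On the substituted carbon at nitrogen path, C9-C3 forms and N7-C4 forms, giving `CC[c:9]1[cH:3][c:4](C)[n:7](C)[n:1]1`. There C4 sits next to N7, and C3 sits next to C9. Each product has a five-membered ring. I keep the labels fixed. Only the partners of C3 and C4 differ between the two paths.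

Before any energy, I take the forecaster's reasoning from the structures alone. The forecaster reasoned that C9 would be the more nucleophilic end of the dipole. It reasoned that the methyl group would push density onto C4 and leave C3 the more electrophilic end, which is probably mistaken, since a methyl group normally shifts π density towards the far carbon, here C3. The forecaster expected that the natural pairing would be C9 with C3 and N7 with C4. The forecaster expected that the ethyl group on C9 would sit close to the methyl group on C4 in the rival pairing. The forecaster judged that a methyl group would polarise the alkyne only weakly. The forecaster expected that the substituted carbon at nitrogen path would have the lower barrier by a small gap.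

Barriers are counted from the separated molecules; unless something else is named they are given in electronic energy, in the gas phase, at ωB97M-V/def2-TZVP//B3LYP-D3(BJ)/def2-SVP. The blind forecast that the substituted carbon at nitrogen path would have the lower barrier holds: the barrier in electronic energy above the separated molecules at ωB97M-V/def2-TZVP//B3LYP-D3(BJ)/def2-SVP in the gas phase on the substituted carbon at nitrogen path, 8.3 kcal/mol, is lower than that on the substituted carbon at carbon path, 9.4 kcal/mol. The gap itself: the blind forecast of 2.0 kcal/mol for the gap by which the substituted carbon at nitrogen path would lie below the other, both barriers taken in electronic energy above the separated molecules at ωB97M-V/def2-TZVP//B3LYP-D3(BJ)/def2-SVP in the gas phase, came out 0.9 kcal/mol too large, which counts as a hit.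

I go to the saddle points now, one pairing at a time. I start with the substituted carbon at carbon path. The saddle point has lengths of 2.37 Å for C9-C4 and 2.39 Å for N7-C3 at the transition state of the substituted carbon at carbon path. The bond orders are of Wiberg's kind, in the IAO basis, at B3LYP-D3(BJ)/def2-SVP. How far along are the forming bonds there? On average the two forming bonds stand at 16% of their change in bond order at the transition state of the substituted carbon at carbon path. And how do the two compare? At the transition state of the substituted carbon at carbon path, C9-C4 and N7-C3 are about equally far along.

Now the substituted carbon at nitrogen path. The saddle point has lengths of 2.31 Å for C9-C3 and 2.51 Å for N7-C4 at the transition state of the substituted carbon at nitrogen path. On average the two forming bonds stand at 15% of their change in bond order.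

I commit to the comparison of the two barriers. The barrier in electronic energy above the separated molecules at ωB97M-V/def2-TZVP//B3LYP-D3(BJ)/def2-SVP in the gas phase of the substituted carbon at nitrogen path lies 1.1 kcal/mol below that of the substituted carbon at carbon path. The substituted carbon at nitrogen path is favoured over the substituted carbon at carbon path, of the paths computed.

Where do the two saddle points differ? I take the progress of the forming bonds. The mean share of their change in bond order that the two forming bonds have made at the transition state of the substituted carbon at carbon path, 16%, and that at the transition state of the substituted carbon at nitrogen path, 15%, are about the same. Then the balance between the two forming bonds. The synchronicity at the transition state of the substituted carbon at nitrogen path, 0.87, is smaller than that at the transition state of the substituted carbon at carbon path, 0.99. And the position along the path? The transition state is early in both paths.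

The products remain to be compared. The reaction energy in electronic energy between the separate, relaxed molecules of the two sides at ωB97M-V/def2-TZVP//B3LYP-D3(BJ)/def2-SVP in the gas phase on the substituted carbon at carbon path, -110.6 kcal/mol, is higher than that on the substituted carbon at nitrogen path, -112.3 kcal/mol.

One further pair of barriers remains. The barrier in electronic energy above the separated molecules at B3LYP-D3(BJ)/def2-SVP in the gas phase on the substituted carbon at nitrogen path, 4.9 kcal/mol, is lower than that on the substituted carbon at carbon path, 6.2 kcal/mol.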